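`COC[N:7]=[N+:6]=[N-:2].Fc1cccc([C:1]#[CH:5])c1`

Two bonds have to be made in this reaction, N7-C5 and N2-C1, and none has to be broken outright: `COC[N:7]=[N+:6]=[N-:2].Fc1cccc([C:1]#[CH:5])c1>>COC[n:7]1[n:6][n:2][c:1](-c2cccc(F)c2)[cH:5]1`. As drawn, from left to right, this step is a 1,3-dipolar cycloaddition of an azide to an alkyne.

Read the drawing with me, atom by atom. On the left you have the azide, a chain of three nitrogens in a row, N7, N6 and N2, drawn with a positive charge on N6 and a negative charge on N2. The methoxymethyl group stands on N7, and you can see its oxygen one carbon away from that nitrogen. On the right you have the alkyne, with C1 and C5 joined by a triple bond. C1 carries the aromatic ring, which has its fluorine meta to the alkyne, and C5 carries a hydrogen.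

Now look across the arrow. The product holds a five-membered ring of three nitrogens and two carbons. Walk round it and you meet N7, N6, N2, C1 and C5 in turn, and then N7 again. So the nitrogen with the chain is joined to the carbon with the hydrogen, and the terminal nitrogen N2 is joined to the carbon with the aromatic ring. The atoms N6 and N2 stay bonded, and so do C5 and C1. The chain stays on N7, the aromatic ring stays on C1, and C5 keeps its hydrogen.

You need the ground rules for the numbers. The level is B3LYP-D3(BJ)/def2-SVP in the gas phase and the energies are given in electronic energy, unless something else is named; a barrier is counted from the complex of the two partners. The bond orders are of Wiberg's kind, in the IAO basis. The path runs in one stage.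

Put your finger on N7-C5 and N2-C1 and keep it there. 25% into the stretch of the path in which the bonds change, the electronic energy at B3LYP-D3(BJ)/def2-SVP in the gas phase stands at 20.6 kcal/mol above the complex of the two partners; N7-C5 is 2.20 Å long (bond order 0.23), N2-C1 is 2.34 Å long (0.20).

Where does the transition state lie? The transition state is reached at 31% of the stretch of the path in which the bonds change.

How high does it stand? The calculation gives a barrier of 21.1 kcal/mol in electronic energy above the complex of the two partners at B3LYP-D3(BJ)/def2-SVP in the gas phase. Beside it stands a barrier of 24.4 kcal/mol in electronic energy above the complex of the two partners at ωB97M-V/def2-TZVP//B3LYP-D3(BJ)/def2-SVP in the gas phase.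

And how far have the bonds come there? Judged by how far the bond changes have come at the transition state, 22% on average (under 40% early, over 60% late), the transition state is early; the per cent of the stretch says where it lies on the way, which is another measure.

Now go on past the saddle point and look at N7-C5 and N2-C1 once again. 76% into the stretch of the path in which the bonds change, the electronic energy at B3LYP-D3(BJ)/def2-SVP in the gas phase stands at 17.1 kcal/mol below the complex of the two partners; N7-C5 is 1.63 Å long (bond order 0.96), N2-C1 is 1.73 Å long (0.91). The path goes on beyond the point at 76% of that stretch: the energy there is still 49.8 kcal/mol above the minimum at the product end of the path. Computed over the path, the step has a reaction energy of -66.9 kcal/mol in electronic energy between the minima at the two ends of the path at B3LYP-D3(BJ)/def2-SVP in the gas phase.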